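Start with what hangs on the reacting atoms in `CC(=O)[N-:5]/[N+:3](C)=[N:1]/C.C/[CH:2]=[CH:7]/OC(F)(F)F>>CC(=O)[N:5]1[N:3](C)[N:1](C)[C@@H:7](OC(F)(F)F)[C@@H:2]1C`. In the three-nitrogen chain, N5 carries an acetyl group and a formal negative charge, N3 in the middle carries a methyl group and a formal positive charge, and N1 carries a methyl group. On the alkene, C2 carries a methyl group and C7 carries a trifluoromethoxy group.

As drawn, from left to right, this step is a 1,3-dipolar cycloaddition of an azimine to an alkene. N1-C7 and N5-C2 are the two new bonds, while N1-N3 and C7-C2 each drop to a single bond. The product `CC(=O)N1[C@@H](C)[C@H](OC(F)(F)F)N(C)N1C` holds a five-membered ring of three nitrogens and two carbons.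

The forecaster reasoned that the acetyl group would temper the nucleophilic end of the chain. It judged the alkene to be only mildly electron-rich. The forecaster assumed that azimines were reactive dipoles with a small energy gap to their partners, and it guessed the height of the barrier from that. The forecaster reasoned that two strong carbon-nitrogen bonds would replace two pi bonds. It expected the charge separation of the dipole to vanish as well. The forecaster thought that the two nitrogen-nitrogen single bonds of the ring would be weak, and that the acyl group would lose its conjugation with the anionic centre. It concluded that the step should run clearly downhill.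

For what comes next, unless something else is named, an energy here is an electronic energy at ωB97M-V/def2-TZVP on geometries from B3LYP-D3(BJ)/def2-SVP in the gas phase, and a barrier is counted from the separated molecules. This step has a barrier in electronic energy above the separated molecules at ωB97M-V/def2-TZVP//B3LYP-D3(BJ)/def2-SVP in the gas phase that comes to 12.1 kcal/mol. The blind forecast of 14.0 kcal/mol for the barrier in electronic energy above the separated molecules at ωB97M-V/def2-TZVP//B3LYP-D3(BJ)/def2-SVP in the gas phase was 1.9 kcal/mol too high, which counts as a hit.

The same saddle point also has a barrier in electronic energy above the complex of the two partners at ωB97M-V/def2-TZVP//B3LYP-D3(BJ)/def2-SVP in the gas phase that comes to 19.3 kcal/mol. The method that made the geometries allows the same comparison. Counted from the complex of the two partners the barrier in electronic energy at B3LYP-D3(BJ)/def2-SVP in the gas phase is 10.1 kcal/mol higher than counted from the separated molecules. One caution: in a basis of this size each partner borrows the other's basis functions once the two are close, which lowers the complex and the transition state by a few kcal/mol against the separated molecules (basis-set superposition).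

Now keep the saddle point and the minima fixed and swap only the method. The barrier in electronic energy above the separated molecules in the gas phase, always with the saddle point and the minima on both sides as optimised at B3LYP-D3(BJ)/def2-SVP, comes to 4.7 kcal/mol at B3LYP-D3(BJ)/def2-SVP, 11.7 kcal/mol at B3LYP-D3(BJ)/def2-TZVP, 10.1 kcal/mol at PBE0-D3(BJ)/def2-TZVP, 13.8 kcal/mol at ωB97X-D/def2-TZVP and 12.1 kcal/mol at ωB97M-V/def2-TZVP. Take the first of those values as the reference. In electronic energy in the gas phase, the change from B3LYP-D3(BJ)/def2-SVP to B3LYP-D3(BJ)/def2-TZVP//B3LYP-D3(BJ)/def2-SVP raises the barrier, counted from the separated molecules, by 7.0 kcal/mol. In electronic energy in the gas phase, the change from B3LYP-D3(BJ)/def2-SVP to PBE0-D3(BJ)/def2-TZVP//B3LYP-D3(BJ)/def2-SVP raises the barrier, counted from the separated molecules, by 5.4 kcal/mol. In electronic energy in the gas phase, the change from B3LYP-D3(BJ)/def2-SVP to ωB97X-D/def2-TZVP//B3LYP-D3(BJ)/def2-SVP raises the barrier, counted from the separated molecules, by 9.1 kcal/mol.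

Then comes the question of where the step leads. The path ends with a reaction energy in electronic energy between the minima at the two ends of the path at ωB97M-V/def2-TZVP//B3LYP-D3(BJ)/def2-SVP in the gas phase that comes to -38.0 kcal/mol. The geometry's own method gives a reaction energy in electronic energy between the minima at the two ends of the path at B3LYP-D3(BJ)/def2-SVP in the gas phase that comes to -34.1 kcal/mol. The two sides show a reaction energy in electronic energy between the separate, relaxed molecules of the two sides at ωB97M-V/def2-TZVP//B3LYP-D3(BJ)/def2-SVP in the gas phase that comes to -47.8 kcal/mol. The blind forecast of -28.0 kcal/mol for the reaction energy in electronic energy between the separate, relaxed molecules of the two sides at ωB97M-V/def2-TZVP//B3LYP-D3(BJ)/def2-SVP in the gas phase was 19.8 kcal/mol too high.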